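How much does it cost this nitrile imine to turn into an azine? The step as drawn: `COC(OC)[C:7]#[N+:5][N-:10][CH:1]=[C:8](C)[CH3:6]>>COC(OC)/[CH:7]=[N:5]/[N:10]=[CH:1]\[C:8](C)=[CH2:6]`. As drawn, from left to right, this step is a [1,6] shift of hydrogen from a methyl group, cis to the dipole on the far carbon of the vinyl group, to the nitrile carbon of an N-vinyl nitrile imine, giving an azine. This shift is one of two rival steps of this nitrile imine, and this calculation does not show it to beat the other, ring closure to a 4H-pyrazole.

Start with the drawing. C7 is triply bonded to N5 and carries a carbon with two methoxy groups. N5 bears the positive charge and is joined to N10, which bears the negative charge. N10 is joined to C1, and C1 is double-bonded to C8, which holds two methyl groups. One of those methyl groups is C6, and H6 sits on it. One bond forms, H6-C7, and one breaks, H6-C6. The chain between them has to be redrawn: C6-C8 rises to a double bond, C1-N10 rises to a double bond, C8-C1 drops to a single bond, and C7-N5 drops to a double bond.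

Three things are open. Where does H6 stand at the top of the climb? How far has each bond changed there? What does the climb cost?

Which carbon has the firmer hold on H6 at the transition state? The optimised structure has H6-C7 at 1.36 Å and H6-C6 at 1.35 Å at the transition state. For scale, the path runs between H6-C6 measuring 1.11 Å at the reactant end of the path and H6-C7 measuring 1.10 Å at the product end of the path.

How far have the bonds changed? The bond orders are of Wiberg's kind, in the IAO basis and the charges are IAO charges, at B3LYP-D3(BJ)/def2-SVP. H6-C6 stands at 49% of its change in bond order at the transition state, and H6-C7 stands at 47% of its change in bond order. At the transition state, H6-C6 and H6-C7 are about equally far along. This is a central transition state, and along the path the bonds change in one stage.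

What about the chain that gets redrawn? The calculation has a C6-C8 bond order of 1.28 at the transition state, a C8-C1 bond order of 1.48 and a C1-N10 bond order of 1.33.

Does the hydrogen carry charge with it as it crosses? The reactant shows H6 with a charge of 0.13 e at the reactant end of the path, next to H6 with a charge of 0.14 e at the transition state.

Now the cost. The setting, unless another is named: free energy (harmonic, 1 M), ωB97M-V/def2-TZVP//B3LYP-D3(BJ)/def2-SVP, the gas phase, with a barrier measured from the reactant at its lowest located minimum. A practical chemist also wants to see how much the figure moves from one functional to another: on the geometries optimised at B3LYP-D3(BJ)/def2-SVP, the saddle point's and those of the minima on both sides, the barrier in free energy (harmonic, 1 M) above the reactant at its lowest located minimum in the gas phase comes to 22.3 kcal/mol at B3LYP-D3(BJ)/def2-SVP, 25.5 kcal/mol at M06-2X/def2-TZVP, 22.3 kcal/mol at ωB97X-D/6-311+G(d,p), 22.2 kcal/mol at ωB97X-D/def2-SVP and 23.7 kcal/mol at ωB97M-V/def2-TZVP.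

Does a solvent continuum change the picture? At B3LYP-D3(BJ)/def2-SVP, in electronic energy, the SMD (solvation model based on density) continuum model of acetonitrile in place of the gas phase moves the barrier, counted from the reactant at its lowest located minimum, by 0.2 kcal/mol: the two values count as about the same.

And where does the step end? The calculation closes it with a reaction energy of -25.2 kcal/mol between the reactant and the product, each at its lowest located minimum, in free energy (harmonic, 1 M) at ωB97M-V/def2-TZVP//B3LYP-D3(BJ)/def2-SVP in the gas phase.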